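`C/[CH:2]=[NH+:1]\[CH-:5]N.N[CH:4](N)N`

Let us start with the bonds: C4-C5 has to form, C2-H4 has to form, C4-H4 has to break, and C2-N1 drops to a single bond, all in the same step. On the left of the board we have `C/[CH:2]=[NH+:1]\[CH-:5]N`. There N1 carries the formal positive charge and C5 the formal negative charge, with an amino group on C5 and a methyl group on C2. Its partner is `N[CH:4](N)N`, where C4 carries three amino groups and the hydrogen H4. The product has the former H4 on C2 and C4 on C5, and we write it as `C[CH2:2][NH:1][CH:5](N)[C:4](N)(N)N`.

We take the saddle point and the minima on both sides as optimised at B3LYP-D3(BJ)/def2-SVP. Three other levels then enter as single points on those geometries: B3LYP/def2-SVP, M06-2X/def2-TZVP and ωB97M-V/def2-TZVP. What happens to the barrier when we leave the geometry's own level? How high does it stand at each of the four? What follows is electronic energy at B3LYP-D3(BJ)/def2-SVP in the gas phase wherever nothing else is named, with each barrier counted from the separated molecules.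

We begin with the dispersion term of the geometry's own level. At B3LYP-D3(BJ)/def2-SVP, in electronic energy, the D3(BJ) dispersion term lowers the barrier, counted from the separated molecules, by 7.9 kcal/mol. We turn next to the two levels that carry a different basis set as well, and we take them in the order already on the board. Set against B3LYP-D3(BJ)/def2-SVP, M06-2X/def2-TZVP//B3LYP-D3(BJ)/def2-SVP raises the barrier, counted from the separated molecules, by 9.7 kcal/mol, both in electronic energy in the gas phase. For the remaining name on our list, set against B3LYP-D3(BJ)/def2-SVP, ωB97M-V/def2-TZVP//B3LYP-D3(BJ)/def2-SVP raises the barrier, counted from the separated molecules, by 8.7 kcal/mol, both in electronic energy in the gas phase.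

With the shifts written down, we can ask for the barriers themselves. How high is the saddle point at each level, in the same order? Writing the four values in one line, with the saddle point and the minima on both sides kept as optimised at B3LYP-D3(BJ)/def2-SVP, the barrier in electronic energy above the separated molecules in the gas phase comes to 20.6 kcal/mol at B3LYP-D3(BJ)/def2-SVP, 28.6 kcal/mol at B3LYP/def2-SVP, 30.3 kcal/mol at M06-2X/def2-TZVP and 29.3 kcal/mol at ωB97M-V/def2-TZVP.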